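Which molecules and bonds make up the step below, and what does the calculation give for this step and for others of its class?

With its reacting atoms labelled, the step is `C[Se@:8](=[O:7])[C@:6](C)(CCC1CC1)[CH3:5]>>C[Se:8][OH:7].C[C:6](CCC1CC1)=[CH2:5]`. As drawn, from left to right, this step is a selenoxide syn elimination.

In the reactant, a selenoxide, Se8 carries a methyl group, the doubly bonded oxygen O7 and the carbon C6. Besides Se8, C6 bears two methyl groups and a two-carbon chain ending in a cyclopropyl group. One of these methyl groups is C5, and H5 is one of its three hydrogens. This one reactant molecule gives two product molecules. The first is `C[Se:8][OH:7]`, a selenenic acid, with a methyl group on Se8 and a single bond from Se8 to O7. The second is the alkene `[CH2:5]=[C:6](C)CCC1CC1`, in which C5 is a methylene end with two hydrogens and C6 has three carbon neighbours. New on the product side is H5-O7. Gone are H5-C5 and C6-Se8. H5 passes from C5 to O7, and C5-C6 rises to a double bond.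

The energies are electronic, in the gas phase; reaction energies are differences between the separate, relaxed molecules of the two sides; both levels are run on one set of geometries, from B3LYP-D3(BJ)/def2-SVP. The reaction energy of this step is 1.5 kcal/mol at M06-2X/def2-TZVP, 2.4 kcal/mol at ωB97M-V/def2-TZVP; the shift is +0.9 kcal/mol. Over 99 counted steps of this class, the median shift is +1.0 kcal/mol and eight of ten fall between +0.6 kcal/mol and +1.4 kcal/mol; this step is among those counted and lies inside that span. For a further step in this class, the class's rule gives its reaction energy at ωB97M-V/def2-TZVP as the one at M06-2X/def2-TZVP plus 1.0 kcal/mol, with a margin of 0.4 kcal/mol (how far the span above reaches from its median); such a margin covers the move from one level to the other and says nothing of the error left at the second. Applied to this step, the rule turns 1.5 kcal/mol into 2.5 kcal/mol (plus 1.0 kcal/mol); at ωB97M-V/def2-TZVP the calculation gives 2.4 kcal/mol; the difference, 0.1 kcal/mol, is inside the margin.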